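On seeing `CC(=O)NC(N)N` set beside `NC(N)N=C=O` and `C`, the forecaster thought of a methyl group that has to leave its carbonyl carbon and collect a hydrogen on the way out. The labelled reaction is `NC(N)[NH:9][C:3](=O)[CH3:1]>>NC(N)[N:9]=[C:3]=O.[CH4:1]`. What can be read from the drawing alone? C1-C3 breaks, N9-H9 breaks, C1-H9 forms, and the four atoms C1, C3, N9 and H9 make up a ring of four atoms at the transition state. N9 also carries a carbon with two amino groups, and that carbon has no part in the changes.

The forecaster reasoned that the carbon-carbon bond to be cut was strong and unpolarised. It reasoned that a methyl carbon would be a poor taker of hydrogen. It also expected the small ring to force the hydrogen across at an awkward angle with poor overlap. The forecaster judged the substituent on nitrogen to be a bystander, and it expected the product side to be without strong stabilisation. The forecaster concluded that the climb should be among the costliest of unimolecular steps.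

On the geometry, the forecaster argued that the methyl carbon would have to pull away from the carbonyl carbon before it could accept the hydrogen. The heavy-atom bond should therefore be strongly stretched at the saddle point, and the new bond to hydrogen should still be noticeably long. The forecaster inferred that the transition state would lie toward the products, since it pictured the heavy-atom bond as mostly broken and the hydrogen as past the middle of its transfer.

What has to be known before any of this can be weighed? To begin with, whether there is a single event to talk about at all: the path runs in one stage. Then the distances. How stretched is the bond between methyl and carbonyl carbon? The optimised structures show a C1-C3 distance of 1.52 Å at the reactant end of the path, and at the top of the path they show a C1-C3 distance of 1.96 Å at the transition state. On that distance, the forecast of 2.15 Å for C1-C3 is 0.19 Å longer than the calculated value. Where does the hydrogen stand? It starts with an N9-H9 distance of 1.01 Å at the reactant end of the path. At the saddle point the geometry has an N9-H9 distance of 1.35 Å at the transition state and a C1-H9 distance of 1.36 Å, while methane ends with a C1-H9 distance of 1.10 Å at the product end of the path. The blind forecast of 1.45 Å for C1-H9 at the transition state is 0.09 Å longer than the calculated value and counts as a hit.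

Distances alone do not say how much bonding remains, so a second measure is needed, and its definition has to be fixed: the charges are IAO charges and the bond orders are of Wiberg's kind, in the IAO basis, at B3LYP-D3(BJ)/def2-SVP. In that measure the saddle point holds C1-C3 with a bond order of 0.43 at the transition state and N9-C3 with a bond order of 1.52. For the hydrogen the calculation finds N9-H9 with a bond order of 0.36 and C1-H9 with a bond order of 0.36. How do the two breaking bonds stand to each other? In raw bond order, the bond order of N9-H9 at the transition state, 0.36, is smaller than that of C1-C3, 0.43; by progress, N9-H9 has made 60% of its change in bond order at the transition state, C1-C3 has made 56% of its change in bond order, and N9-H9 and C1-C3 are about equally far along at the transition state. For the forming bond, C1-H9 has made 37% of its change in bond order at the transition state. Does charge move with the methyl group? The methyl carbon goes from C1 with a charge of -0.44 e at the reactant end of the path to C1 with a charge of -0.61 e at the transition state, and the hydrogen goes from H9 with a charge of 0.25 e at the reactant end of the path to H9 with a charge of 0.31 e at the transition state. What remains is the place of the saddle point along the path. Over the whole ring, the three forming and breaking bonds have made 51% of their change in bond order on average. As to that place, the blind forecast that the transition state would be late does not hold: the transition state is central.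

Now the energies, and here the convention must come before any value: the level is ωB97M-V/def2-TZVP//B3LYP-D3(BJ)/def2-SVP in the gas phase and the energies are given in electronic energy, unless something else is named; a barrier is counted from the minimum at the reactant end of the path. Where do the products lie? The computed path ends with a reaction energy of 15.3 kcal/mol in electronic energy between the minima at the two ends of the path at ωB97M-V/def2-TZVP//B3LYP-D3(BJ)/def2-SVP in the gas phase. How high is the climb, and does the answer depend on the functional? On the geometry level itself there is a barrier of 84.3 kcal/mol in electronic energy above the minimum at the reactant end of the path at B3LYP-D3(BJ)/def2-SVP in the gas phase. A second functional returns a barrier of 86.4 kcal/mol in electronic energy above the minimum at the reactant end of the path at M06-2X/def2-TZVP//B3LYP-D3(BJ)/def2-SVP in the gas phase. The reference level yields a barrier of 86.5 kcal/mol in electronic energy above the minimum at the reactant end of the path at ωB97M-V/def2-TZVP//B3LYP-D3(BJ)/def2-SVP in the gas phase. For the height of the climb, the blind forecast of 76.0 kcal/mol for the barrier in electronic energy above the minimum at the reactant end of the path at ωB97M-V/def2-TZVP//B3LYP-D3(BJ)/def2-SVP in the gas phase lies 10.5 kcal/mol under the calculated value.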